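Five atoms make up the ring in which the bonds change at the saddle point of `C[C:7]#[N+:9][O-:8].CO/[CH:5]=[CH:4]/C#N>>CO[C@@H:5]1[O:8][N:9]=[C:7](C)[C@H:4]1C#N`. They are C7, N9 and O8 from one partner and C4 and C5 from the other. What does each partner bring to that ring?

In `C[C:7]#[N+:9][O-:8]` a methyl group stands on C7, a triple bond joins C7 to N9, and a single bond joins N9 to O8. As drawn, N9 bears a formal positive charge and O8 a formal negative charge. C7 and O8 are the two ends of this three-atom chain, and each end can take a new bond.

In `CO/[CH:5]=[CH:4]/C#N` a double bond joins C4 to C5. A cyano group stands on C4 and a methoxy group on C5, and the double bond is drawn with these two groups on opposite sides. C4 and C5 each carry one hydrogen. So this partner offers two carbons to the two ends of the chain.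

Which end meets which carbon? The labels settle it. C7-C4 forms, so the carbon that bears the methyl group becomes bonded to the carbon that bears the cyano group. O8-C5 forms, so the oxygen becomes bonded to the carbon that bears the methoxy group. Both new bonds belong to the same step.

What happens to the multiple bonds already there? C4-C5 drops to a single bond. C7-N9 drops to a double bond. The formal charges on N9 and O8 are gone in the drawn product.

What stands at the end? The product `CO[C@@H:5]1[O:8][N:9]=[C:7](C)[C@H:4]1C#N` is a five-membered ring of C7, N9, O8, C5 and C4. Its ring runs from O8 to N9, across the double bond to C7, then through C4 and C5 back to O8. The methyl group stays on C7, the cyano group on C4 and the methoxy group on C5, and C4 and C5 are now stereocentres as drawn.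

No structure was relaxed in a solvent: each number there rests on single points at the gas-phase geometries and is set against the gas phase; energies are electronic, at B3LYP-D3(BJ)/def2-SVP, the barrier counted from the complex of the two partners; 0.5 kcal/mol or less counts as about the same.

The calculation gives a barrier of 18.1 kcal/mol in the gas phase for this step.

For acetonitrile, the conductor-like model lowers the barrier by 2.0 kcal/mol; SMD lowers it by 2.0 kcal/mol.

For toluene, the conductor-like model lowers the barrier by 1.1 kcal/mol; SMD lowers it by 0.2 kcal/mol: the second counts as about the same as in the gas phase.

In the conductor-like model the barrier comes out 0.9 kcal/mol lower in acetonitrile than in toluene.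

The charges are IAO charges.

The labelled atoms are C7, N9 and O8 in `C[C:7]#[N+:9][O-:8]` and C4 and C5 in `CO/[CH:5]=[CH:4]/C#N`; at them C7-C4 and O8-C5 form, C4-C5 drops to a single bond, and C7-N9 drops to a double bond.

At the transition state the labelled atoms bear 0.11 e less charge, signs aside, than at the reactant end of the path.

Take 100 steps computed alike whose labelled atoms bear over 0.10 e less charge, signs aside, at the transition state: acetonitrile in the conductor-like model lowers the barrier in 31 of them, leaves it about the same in 36 and raises it in 33; this step is among the 31 with the lower barrier; in SMD acetonitrile lowers this step's barrier.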